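Both reactions start from the same molecule, `CC(C)=[O+][O-]`, and from a three-membered carbon ring with a sulfanyl group on one ring carbon. For the methoxymethyl member the reaction as drawn is `C[C:1](C)=[O+:9][O-:5].COCC1([SH:3])CC1>>COCC1([S:3][C:1](C)(C)[O:9][OH:5])CC1`. C1-S3 forms, O5-H3 forms and S3-H3 breaks, and the product carries a chain running from S3 through C1, O9 and O5 to H3. The same three bonds change as drawn in the other member.

What differs, and where does it sit? The ring carbon that carries S3 also carries the varied group: methoxymethyl in `COCC1([SH:3])CC1`, (methoxycarbonyl)methyl in `COC(=O)CC1([SH:3])CC1`. That ring carbon gains and loses no bond in the reaction, and it stands next to S3, a reacting atom. Three questions are open. What happens to the barrier? What happens to the reacting bonds at the transition state? Where does the step end?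

The barrier comes with a convention for its energy: unless something else is named, an energy here is an electronic energy at ωB97M-V/def2-TZVP on geometries from B3LYP-D3(BJ)/def2-SVP in the gas phase and a barrier is counted from the separated molecules. In the calculation, going from the methoxymethyl member to the (methoxycarbonyl)methyl member lowers the barrier in electronic energy above the separated molecules at ωB97M-V/def2-TZVP//B3LYP-D3(BJ)/def2-SVP in the gas phase by 1.1 kcal/mol, from -2.6 kcal/mol to -3.7 kcal/mol.

The transition states come next, and charges are IAO charges and bond orders are Wiberg bond orders in the IAO basis, at B3LYP-D3(BJ)/def2-SVP.

S3 is the reacting atom beside the ring carbon that bears the group, and it holds H3 at the outset. What has become of S3-H3? In the optimised structures, S3-H3 at the transition state of the (methoxycarbonyl)methyl member, 1.58 Å, is longer than that bond at the transition state of the methoxymethyl member, 1.50 Å.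

H3 is on its way to O5. How long is that contact? Here, O5-H3 at the transition state of the (methoxycarbonyl)methyl member, 1.30 Å, is shorter than that bond at the transition state of the methoxymethyl member, 1.42 Å.

S3 also meets C1. What separates these two atoms? At this point, C1-S3 at the transition state of the methoxymethyl member, 2.77 Å, is shorter than that bond at the transition state of the (methoxycarbonyl)methyl member, 2.92 Å.

How evenly do the two bonds to H3 change? At the transition state of the methoxymethyl member, O5-H3 and S3-H3 are about equally far along, and O5-H3 and S3-H3 are about equally far along at the transition state of the (methoxycarbonyl)methyl member. Where on the path do these structures stand? The transition state is early in both members.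

What charge sits on S3, the atom giving up H3? Computed for both structures, the charge on S3 at the transition state of the methoxymethyl member, -0.17 e, is more positive than that at the transition state of the (methoxycarbonyl)methyl member, -0.26 e. And on H3 itself? Here, the charge on H3 at the transition state of the (methoxycarbonyl)methyl member, 0.19 e, is more positive than that at the transition state of the methoxymethyl member, 0.16 e. What of O5, the atom receiving H3? For this oxygen, the charge on O5 at the transition state of the methoxymethyl member, -0.43 e, is more negative than that at the transition state of the (methoxycarbonyl)methyl member, -0.39 e. And C1, the carbon that S3 approaches? At this carbon, the charge on C1 at the transition state of the methoxymethyl member, 0.36 e, and that at the transition state of the (methoxycarbonyl)methyl member, 0.37 e, are about the same.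

Where does the step end? The reaction energy in electronic energy between the separate, relaxed molecules of the two sides at ωB97M-V/def2-TZVP//B3LYP-D3(BJ)/def2-SVP in the gas phase for the (methoxycarbonyl)methyl member, -39.5 kcal/mol, is higher than that for the methoxymethyl member, -46.4 kcal/mol.

And the barriers on the geometries' own method? The barrier in electronic energy above the separated molecules at B3LYP-D3(BJ)/def2-SVP in the gas phase for the methoxymethyl member, -9.7 kcal/mol, and that for the (methoxycarbonyl)methyl member, -9.8 kcal/mol, are about the same.

Does the S3-H3 distance at the transition state go along with the barrier here?

In this pair the lower barrier in electronic energy above the separated molecules at ωB97M-V/def2-TZVP//B3LYP-D3(BJ)/def2-SVP in the gas phase goes with the longer S3-H3 distance at the transition state.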